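The methyl member: `C[C@H:7]1[CH:9]=[CH:6][CH2:8][N:3]=[N:4]1>>C/[CH:7]=[CH:9]\[CH:6]=[CH2:8].[N:3]#[N:4]`

The 3-chlorophenyl member: `Clc1cccc([C@@H:7]2[CH:9]=[CH:6][CH2:8][N:3]=[N:4]2)c1>>Clc1cccc(/[CH:7]=[CH:9]\[CH:6]=[CH2:8])c1.[N:3]#[N:4]`

The two reactions shown share their class: either one, taken from left to right as drawn, is a retro-Diels-Alder loss of dinitrogen from a 3,6-dihydropyridazine to a diene.

The single change between the two structures is the group on C7: the methyl member carries a methyl group there, the 3-chlorophenyl member a 3-chlorophenyl group, whose chlorine stands two ring bonds from the ring carbon bonded to C7. The left-hand side of each reaction is one molecule, a six-membered ring of four carbon atoms and two adjacent nitrogen atoms. In this ring, C7 is bonded to N4 and C9, and C8 to N3 and C6. The right-hand side of each reaction is two molecules: an open-chain diene running C7, C9, C6, C8, and dinitrogen, made up of N3 and N4. For both members, C7-N4 and C8-N3 are gone on the right-hand side. There, C7-C9 and C6-C8 are double bonds, C9-C6 is a single bond where the left-hand side has a double bond, and N3-N4 is a triple bond where the left-hand side has a double bond. The changed group sits directly on C7, an atom whose bonds change. On the left-hand side, C7 is a ring carbon; on the right-hand side, it is an end of the diene chain, with C8 at the other end.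

Right-hand side less left-hand side, taken between the separate, relaxed molecules of the two sides: that is either member's reaction energy; in the solvent model no structure is relaxed again: reactants and products stand as optimised in the gas phase; lower means further towards the negative; at 1.0 kcal/mol or less apart, two reaction energies are too close to call; the four reaction energies are electronic energies, computed at B3LYP-D3(BJ)/def2-SVP.

The methyl member's reaction energy in the gas phase amounts to -33.0 kcal/mol, the 3-chlorophenyl member's to -34.8 kcal/mol: a difference of 1.8 kcal/mol, and the 3-chlorophenyl member lies lower.

In a conductor-like polarizable continuum model of acetonitrile, -29.7 kcal/mol is computed as the reaction energy of the methyl member, -32.0 kcal/mol as that of the 3-chlorophenyl member: a difference of 2.3 kcal/mol, and the 3-chlorophenyl member lies lower.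

The 3-chlorophenyl member's reaction energy less the methyl member's equals the energy of an exchange on paper, in which the 3-chlorophenyl member's reaction runs forwards and the methyl member's backwards.

The methyl member's reaction energy shifts by +3.3 kcal/mol between the gas phase and the conductor-like model of acetonitrile; the 3-chlorophenyl member's shifts by +2.8 kcal/mol; the difference between the two changes by 0.5 kcal/mol, from -1.8 kcal/mol to -2.3 kcal/mol.

From 253 reactions of this class 315 pairs were formed and counted: one reaction energy shifts by 3.2 kcal/mol and a pair's difference by 0.4 kcal/mol (median sizes); in eight pairs out of ten the difference changes by 0.8 kcal/mol at most; ranking is possible in the gas phase for 240 pairs: in the conductor-like model of acetonitrile the ranking comes out the same in 221, opposite in 1, too close to call in 18; that count includes this pair.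

Looking ahead to the next pair of this class, the difference in the gas phase serves as the estimate in the conductor-like model of acetonitrile, to within 0.8 kcal/mol eight times out of ten; in 221 of the 240 ranked pairs the lower member stays the same; for a single reaction energy the median shift is 3.2 kcal/mol, two times the difference's 0.4 kcal/mol or more; the counts compare one setting with the other and give no verdict on the continuum model.

This pair: a change of 0.5 kcal/mol in the difference, within the 0.8 kcal/mol that covers eight pairs in ten; in the gas phase as in the conductor-like model of acetonitrile, the lower reaction energy belongs to the 3-chlorophenyl member.

How often such an estimate holds was counted on some computed cases of the class; for further cases it may hold less often.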